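Let us begin at the reactant end of the path and put the whole step on the board: `CC(C)C[SiH2:1][C:3](C)=[O:7]>>CC(C)C[SiH2:1][O:7][C:3]C`. We take the left-hand structure atom by atom. Si1 has four neighbours: two hydrogens, the methylene end of a branched chain of four carbons, and C3. C3 has three neighbours: Si1, a methyl group and O7, and its bond to O7 is drawn double. O7 has C3 as its one neighbour. Now the right-hand structure. Si1 again has four neighbours, with O7 in the place of C3 among them. O7 has two neighbours, Si1 and C3, and C3 has two neighbours, O7 and the methyl group. The chain, the two hydrogens on Si1 and the methyl group on C3 stay as drawn, and neither side carries a formal charge.

The step drawn here, read from left to right, is a 1,2-shift of silicon from carbon to oxygen in an acylsilane.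

Reading across the arrow, Si1-O7 forms, Si1-C3 breaks, and C3-O7 drops to a single bond. From here on we keep our eyes on the atoms Si1, C3 and O7.

We need two conventions on the board. Energies are given in electronic energy at B3LYP-D3(BJ)/def2-SVP in the gas phase, unless something else is named, and a barrier is counted from the minimum at the reactant end of the path. The bond orders are of Wiberg's kind, in the IAO basis and the charges are IAO charges.

Now we walk along the path from the reactant end. The path runs in one stage. Where on that path does the transition state lie? The transition state comes at 47% of the stretch of the path in which the bonds change. We look there at Si1 and at its bonds to O7 and C3. 47% into the stretch of the path in which the bonds change, the electronic energy at B3LYP-D3(BJ)/def2-SVP in the gas phase stands at 36.7 kcal/mol above the minimum at the reactant end of the path; Si1-O7 is 1.84 Å long (bond order 0.45), Si1-C3 is 2.06 Å long (0.46).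

What barrier does the step carry? The calculation gives a barrier of 36.7 kcal/mol in electronic energy above the minimum at the reactant end of the path at B3LYP-D3(BJ)/def2-SVP in the gas phase. Beside it stands a barrier of 29.6 kcal/mol in electronic energy above the minimum at the reactant end of the path at ωB97M-V/def2-TZVP//B3LYP-D3(BJ)/def2-SVP in the gas phase.

How far have Si1-O7 and Si1-C3 come at the transition state? The two forming and breaking bonds have made 56% of their change in bond order at the transition state, on average: by that measure (under 40% early, over 60% late) it is central; where it lies on the way, in per cent of the stretch, is another measure.

Then we walk on along the path and look again at Si1-O7 and Si1-C3. 98% into the stretch of the path in which the bonds change, the electronic energy at B3LYP-D3(BJ)/def2-SVP in the gas phase stands at 33.6 kcal/mol above the minimum at the reactant end of the path; Si1-O7 is 1.75 Å long (bond order 0.64), Si1-C3 is 2.44 Å long (0.12). For the step as drawn, we arrive at a reaction energy of 32.9 kcal/mol in electronic energy between the minima at the two ends of the path at B3LYP-D3(BJ)/def2-SVP in the gas phase.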